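Start with what the forecaster had in front of it: the structures, the bonds that change, the level, the medium and the question asked. It saw no number of the calculation, so it had no energy, no length and no bond order to lean on. Here is the step as drawn: `CO[B:1](OC)[C@@H:9]1[CH:6]=[CH:7][CH:3]=[C:4]1Br>>CO[B:1](OC)[C@:4]1(Br)[CH:9]=[CH:6][CH:7]=[CH:3]1`. Read the left side with me. You have a five-membered carbon ring. C9 is its saturated carbon, and it carries a hydrogen and the boron atom B1, which bears two methoxy groups. Bonded to C9 is C4, and C4 carries the bromine. What changes on the way to the right side? B1-C4 forms and B1-C9 breaks. C9-C6 rises to a double bond, and C3-C7 rises to a double bond too. C4-C3 drops to a single bond, and C7-C6 drops to a single bond. C4 ends up with boron and bromine on the same carbon, and C9 keeps its hydrogen.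

The step drawn here, read from left to right, is a [1,5]-sigmatropic shift of a boryl group around a cyclopentadiene ring.

What would you reason from there? The forecaster pictured a bridged transition state. Boron should stay in contact with the diene system of the ring throughout, and it should be held roughly symmetrically over the edge between C9 and C4. Both bonds to boron should be stretched at that point. The forecaster reasoned that the two methoxy groups would donate lone-pair density into the empty p orbital on boron. That orbital would then be a poorer acceptor for the ring carbons, and the barrier should be raised by that donation. The forecaster expected B1-C9 to be only slightly longer than B1-C4. The forecaster concluded that the transition state would be central.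

Now to the calculation. How high is the climb? Here is the convention for the energies: barriers are counted from the minimum at the reactant end of the path; unless something else is named they are given in free energy (harmonic, 1 atm), in the gas phase, at ωB97M-V/def2-TZVP//B3LYP-D3(BJ)/def2-SVP. The calculation gives a 19.3 kcal/mol barrier in free energy (harmonic, 1 atm) above the minimum at the reactant end of the path at ωB97M-V/def2-TZVP//B3LYP-D3(BJ)/def2-SVP in the gas phase. The blind forecast of 22.0 kcal/mol for the barrier in free energy (harmonic, 1 atm) above the minimum at the reactant end of the path at ωB97M-V/def2-TZVP//B3LYP-D3(BJ)/def2-SVP in the gas phase was 2.7 kcal/mol too high. And the other end of the step? Next comes a reaction energy in free energy (harmonic, 1 atm) between the minima at the two ends of the path at ωB97M-V/def2-TZVP//B3LYP-D3(BJ)/def2-SVP in the gas phase that comes to 2.8 kcal/mol.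

Turn to the saddle point itself. The optimised structure has a single imaginary frequency of 467i cm-1, and the path has a single stage. What moves in that mode? Of the stretching of the two forming and breaking bonds in the imaginary mode, B1-C4 makes up 53%.

Take the forming bond, with B1-C4 measuring 1.61 Å at the product end of the path and B1-C4 measuring 1.84 Å at the transition state. The forecast of 1.90 Å for B1-C4 was 0.06 Å too long, which counts as a hit. The breaking bond shows B1-C9 measuring 1.61 Å at the reactant end of the path and B1-C9 measuring 1.84 Å at the transition state. The forecast of 1.93 Å for B1-C9 was 0.09 Å too long, which counts as a hit. Side by side, B1-C4 at the transition state, 1.84 Å, and B1-C9, 1.84 Å, are about the same.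

You need a yardstick for the electrons now. The charges are IAO charges and the bond orders are of Wiberg's kind, in the IAO basis, at B3LYP-D3(BJ)/def2-SVP. What do the charges do? Boron has 0.50 e on B1 at the reactant end of the path and 0.50 e on B1 at the transition state. C9 carries -0.27 e on C9 at the reactant end of the path and -0.21 e on C9 at the transition state. C4 carries -0.06 e on C4 at the reactant end of the path and -0.12 e on C4 at the transition state.

And the bonds? The two bonds to boron come out with a B1-C4 bond order of 0.47 and a B1-C9 bond order of 0.47. Around the ring you find a C9-C6 bond order of 1.32 beside a C4-C3 bond order of 1.29. Next come a C3-C7 bond order of 1.47 and a C7-C6 bond order of 1.42.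

How far has each bond to boron come? B1-C4 stands at 51% of its change in bond order, and B1-C9 stands at 47% of its change in bond order. On average the two forming and breaking bonds stand at 49% of their change in bond order, and the calculation adds a synchronicity of 0.95 at the transition state. That leaves the look of the saddle point: the blind forecast that the transition state would be central holds: the transition state is central.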